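At the reactant end of the path, before any bond has started to change, the molecule is the dioxazolone `COC(=O)C[CH2:1][c:2]1[n:5][o:7][c:6](=O)[o:4]1`. The reaction as drawn is `COC(=O)C[CH2:1][c:2]1[n:5][o:7][c:6](=O)[o:4]1>>COC(=O)C[CH2:1][N:5]=[C:2]=[O:4].O=[C:6]=[O:7]`, and its two products are the isocyanate `COC(=O)CCN=C=O` and carbon dioxide `O=C=O`. The step drawn here, read from left to right, is a loss of carbon dioxide from a dioxazolone to an isocyanate (the Lossen type).

The ring of the reactant is five-membered. Going round it, the atoms stand in the order C2, N5, O7, C6, O4, with O4 joined back to C2, and all five are reacting atoms. C2 is the ring carbon that carries the side chain, and N5 and O4 are its two neighbours within the ring. N5 bears no group of its own and is bonded to O7, so the ring holds a nitrogen-oxygen link. C6 lies between the two ring oxygens O7 and O4 and carries an exocyclic carbonyl oxygen, which stays on C6 on both sides of the arrow.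

The side chain begins at C1, a methylene carbon attached to C2. C1 has two hydrogens and one further methylene group, and that methylene group carries a methyl ester group. The ester carbonyl carbon thus stands two bonds from C1. The ester group is drawn the same on both sides, and its atoms carry no labels.

One bond forms and three break as drawn. C1-N5 forms, and C1-C2 breaks: C1 changes its partner from the ring carbon C2 to the nitrogen N5, and its two hydrogens and the rest of the chain travel with it. N5-O7 breaks and C6-O4 breaks, and these two breaks divide the ring into two fragments. The fragment with N5, C2 and O4 takes up C1 at N5 and becomes the isocyanate group, in which C2 stands between N5 and O4 with a double bond drawn to each. C2-O4 rises to a double bond. The fragment with C6, O7 and the carbonyl oxygen departs as carbon dioxide, and O7-C6 rises to a double bond. The path treated here is this one step, with the dioxazolone at one end and the two products at the other.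

Energies are electronic, at B3LYP-D3(BJ)/def2-SVP in the gas phase, counted from the minimum at the reactant end of the path; how far a bond has come means the share made of its change in Wiberg bond order between the path's two ends. The barrier comes to 38.6 kcal/mol, the reaction energy to -47.4 kcal/mol. The saddle point in numbers: C1-N5 2.21 Å (bond order 0.14), C1-C2 1.57 Å (bond order 0.82), N5-O7 1.93 Å (bond order 0.35) and C6-O4 2.23 Å (bond order 0.15). On the mean the four forming and breaking bonds have come 46% of their way at the saddle point; the 239 steps of its class computed alike show a median of 45%, eight of ten between 44% and 46%: this step lies at the upper edge of that span, within a point of its end. Of these steps the half with a reaction energy of -46.1 kcal/mol or under has its saddle points at a median of 45%, the other half at 45%: within a point of each other: in this class the two halves do not part; this step is of the more downhill half. Three classes computed alike, in the order of their median reaction energies, each with that median and with the median of how far the bonds have come at its saddle points: this step's class, 239 steps: -46.1 kcal/mol, 45%; a 1,3-dipolar cycloaddition of an azide to an alkene, 470 steps: -20.4 kcal/mol, 35%; a 1,3-dipolar cycloaddition of a diazo compound to a carbonyl group, 58 steps: -9.7 kcal/mol, 43%. A next step of this step's class has one point to allow for around the class's median: eight of ten or more of its steps keep within that.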